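`CC[N+:9](=[CH2:4])[O-:2].NC(=O)[CH:8]=[CH2:6]`

Two reactions are compared here, and as drawn they differ at one place. Both take the same alkene, `[CH2:6]=[CH:8]C(N)=O`, with the amide group on C8 and a methylene end at C6. Each adds to it a nitrone whose C4 is a methylene end and whose O2 carries the formal negative charge. The group on N9 is what varies: ethyl in `[CH2:4]=[N+:9]([O-:2])CC`, allyl in `C=CC[N+:9](=[CH2:4])[O-:2]`. The new bonds are C4-C8 and O2-C6, while C8-C6 and C4-N9 each drop to a single bond. In the ethyl case this gives `CC[N:9]1[CH2:4][C@@H:8](C(N)=O)[CH2:6][O:2]1`, in the allyl case `C=CC[N:9]1[CH2:4][C@H:8](C(N)=O)[CH2:6][O:2]1`, each a ring of five atoms that holds N9, C4, C8, C6 and O2. N9 gains no neighbour and loses none, and it is bonded to both C4 and O2, the nitrone atoms that take up the new bonds. The varied group thus sits one atom away from each of them.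

From the structures one would expect the two groups to behave almost alike, since a saturated carbon should keep the allyl double bond apart from the nitrone. The forecaster reasoned that the allyl group would donate slightly less to nitrogen, and, mistakenly, that this should suit the electron-poor acrylamide a little better (in fact such an alkene normally prefers a more electron-rich nitrone). The forecaster expected a weak dispersion contact between the allyl double bond and the approaching acrylamide to work in the same direction. The forecaster concluded that the allyl member should have the lower barrier by a small gap, and that the pair should count as the same.

Barriers are counted from the separated molecules; unless something else is named they are given in electronic energy, in the gas phase, at ωB97M-V/def2-TZVP//B3LYP-D3(BJ)/def2-SVP. The blind forecast that the two barriers would come out about the same does not hold: the barrier in electronic energy above the separated molecules at ωB97M-V/def2-TZVP//B3LYP-D3(BJ)/def2-SVP in the gas phase for the allyl member, 8.6 kcal/mol, is lower than that for the ethyl member, 9.9 kcal/mol. In the calculation, the barrier in electronic energy above the separated molecules at ωB97M-V/def2-TZVP//B3LYP-D3(BJ)/def2-SVP in the gas phase of the allyl member lies 1.3 kcal/mol below that of the ethyl member. As for the size of that gap, the blind forecast of 0.5 kcal/mol for the gap between the two barriers in electronic energy above the separated molecules at ωB97M-V/def2-TZVP//B3LYP-D3(BJ)/def2-SVP in the gas phase came out 0.8 kcal/mol too small.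

What do the two transition states look like? Each member has an exo transition state, in which the amide carbonyl group is s-trans to the C8-C6 double bond and the reacting atoms form a ring of five atoms. The charges are IAO charges and the bond orders are of Wiberg's kind, in the IAO basis, at B3LYP-D3(BJ)/def2-SVP. The varied group stands on N9, next to one end of each new bond. The bonds to ask about are C4-C8 and O2-C6. At the transition state of the ethyl member, O2-C6 and C4-C8 are about equally far along. At the transition state of the allyl member, O2-C6 and C4-C8 are about equally far along. Along the path, the transition state is early in both members. Set side by side, the two members are about the same in the share of its change in bond order that C4-C8 has made, the share of its change in bond order that O2-C6 has made, the charge on C4, the charge on O2, the charge on C8 and the charge on C6, all at the transition state.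

Where the step ends, the reaction energy in electronic energy between the separate, relaxed molecules of the two sides at ωB97M-V/def2-TZVP//B3LYP-D3(BJ)/def2-SVP in the gas phase for the ethyl member, -35.6 kcal/mol, and that for the allyl member, -35.8 kcal/mol, are about the same. A second pair of barriers closes the case: the barrier in electronic energy above the separated molecules at B3LYP-D3(BJ)/def2-SVP in the gas phase for the ethyl member, 5.7 kcal/mol, is higher than that for the allyl member, 4.2 kcal/mol.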